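I start with what the forecaster could see. It had the two drawn molecules, the list of bonds that change, and the questions asked. It had no energy, no length, no bond order from any calculation. I put myself in that seat and look at the structures.

The reaction is `[NH2:1][NH2:9].[H]/[N:3]=[N:2]/N>>N[NH:2][NH2:3].[H]/[N:1]=[N:9]/[H]`. To fix the names, partner A is `[NH2:1][NH2:9]`, which bears N1, H9, H1 and N9, and partner B is `[H]/[N:3]=[N:2]/N`, which bears N2 and N3. Partner A has two nitrogens, N1 and N9, joined to each other. N1 carries H1 and N9 carries H9. Partner B has a double bond between N2 and N3, and N2 carries an amino group as well. Now the bookkeeping. N2-H9 forms. N3-H1 forms. H9-N9 breaks. H1-N1 breaks. Two hydrogens leave one molecule and arrive on the other. The products are `N[NH:2][NH2:3]` and `[H]/[N:1]=[N:9]/[H]`. The reacting atoms N1, N9, H9, N2, N3 and H1 close a ring of six atoms at the transition state.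

Next, the forecaster's line of thought. The forecaster reasoned that the two halves of the exchange pull in opposite directions. It thought that taking two hydrogens off the one molecule costs energy, and it thought that adding them across the double bond of the other gives back a like amount. The step should then come out close to even in energy. From that the forecaster concluded that the transition state would be central. For the barrier, the forecaster argued that two bonds from nitrogen to hydrogen would have to stretch at once while the new pi bond would be only partly made. It judged the molecule that gives the hydrogens to be a weak giver, so it expected the climb to be costly. For the geometry, the forecaster pictured a nearly symmetric ring. The breaking H9-N9 and the forming N3-H1 should then share one stretched length.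

Now I go to the calculation, geometry at the start. I take the breaking bond that was asked about. The optimised path begins with H9-N9 measuring 1.03 Å at the reactant end of the path, and the saddle point has H9-N9 measuring 1.24 Å at the transition state. On that length, the forecast of 1.30 Å for H9-N9 is 0.06 Å longer than the calculated value and counts as a hit.

Then the forming bond. The computed saddle point shows N3-H1 measuring 1.13 Å, against N3-H1 measuring 1.02 Å at the product end of the path. The blind forecast of 1.30 Å for N3-H1 at the transition state is 0.17 Å longer than the calculated value.

The other two bonds of the ring complete the picture. In the same structure I find N2-H9 measuring 1.32 Å and H1-N1 measuring 1.59 Å.

How far has each bond come? A convention is needed here: bond orders are Wiberg bond orders in the IAO basis and charges are IAO charges, at B3LYP-D3(BJ)/def2-SVP. For the pair around H1, N3-H1 has made 74% of its change in bond order at the transition state, and H1-N1 has made 74% of its change in bond order. For the pair around H9, N2-H9 has made 46% of its change in bond order, and H9-N9 has made 43% of its change in bond order. By both lengths and bond orders, the ring is less symmetric than the forecaster pictured. Over the whole ring, on average the four forming and breaking bonds stand at 59% of their change in bond order. The same analysis yields a synchronicity of 0.83 at the transition state. As to where the saddle point sits on the path, the blind forecast that the transition state would be central holds: this is a central transition state.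

Energy comes next, and it needs its own convention: the level is M06-2X/def2-TZVP//B3LYP-D3(BJ)/def2-SVP in the gas phase and the energies are given in electronic energy, unless something else is named; a barrier is counted from the complex of the two partners. The two ends of the path are separated by a reaction energy of 22.7 kcal/mol in electronic energy between the minima at the two ends of the path at M06-2X/def2-TZVP//B3LYP-D3(BJ)/def2-SVP in the gas phase. At this level and between these minima, the step comes out further uphill than the nearly even balance that the forecaster expected. What does it cost to bend the molecules into the ring? In the splitting of the barrier, the 71.5 kcal/mol of electronic energy to distort partner A, the 9.3 kcal/mol of electronic energy to distort partner B and the electronic interaction energy of -49.6 kcal/mol between them add up to the barrier of 31.2 kcal/mol in electronic energy above the separated molecules at B3LYP-D3(BJ)/def2-SVP in the gas phase. That leaves the climb that was asked about. The calculation finds a 52.3 kcal/mol barrier in electronic energy above the complex of the two partners at M06-2X/def2-TZVP//B3LYP-D3(BJ)/def2-SVP in the gas phase. Set against this number, the blind forecast of 35.0 kcal/mol for the barrier in electronic energy above the complex of the two partners at M06-2X/def2-TZVP//B3LYP-D3(BJ)/def2-SVP in the gas phase lies 17.3 kcal/mol under the calculated value.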